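`O=[c:5]1[o:6][n:4][c:3](-[c:7]2cccc(OC(F)(F)F)c2)[o:1]1`

C7-N4 has to form, and C7-C3, N4-O6 and C5-O1 have to break. That much is fixed by the drawing of `O=[c:5]1[o:6][n:4][c:3](-[c:7]2cccc(OC(F)(F)F)c2)[o:1]1>>O=[C:5]=[O:6].FC(F)(F)Oc1ccc[c:7]([N:4]=[C:3]=[O:1])c1`, and a careful reader starts there and asks what has to be known next. Each reactant is a five-membered heterocycle with an aryl ring on it, and that heterocycle is gone in the products. C7 moves from C3 to N4. C3-O1 rises to a double bond and O6-C5 rises to a double bond. C5 and O6 leave as `O=C=O`, while C3, O1 and N4 stay with the aryl ring in `O=C=Nc1cccc(OC(F)(F)F)c1`. The drawing leaves open how high the climb is and how far each bond has come at the saddle point.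

Next, what differs between the members? The aryl ring carries one further group: trifluoromethoxy in `O=[c:5]1[o:6][n:4][c:3](-[c:7]2cccc(OC(F)(F)F)c2)[o:1]1`, isobutyl in `CC(C)Cc1ccc[c:7](-[c:3]2[n:4][o:6][c:5](=O)[o:1]2)c1`, acetyl in `CC(=O)c1ccc[c:7](-[c:3]2[n:4][o:6][c:5](=O)[o:1]2)c1` and ethyl in `CCc1ccc[c:7](-[c:3]2[n:4][o:6][c:5](=O)[o:1]2)c1`. Its place is the same each time: one ring carbon stands between C7 and the ring carbon that bears it. The varied group holds none of the labelled atoms. The members differ in the atom that ties this group to the ring: an oxygen for trifluoromethoxy, a carbonyl carbon for acetyl, a methylene carbon for isobutyl and ethyl. Isobutyl and ethyl therefore form one pair as drawn.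

Does a change at that remove reach the barrier at all? A convention has to stand before any height can be quoted: unless something else is named, an energy here is an electronic energy at ωB97M-V/def2-TZVP on geometries from B3LYP-D3(BJ)/def2-SVP in the gas phase, and a barrier is counted from the minimum at the reactant end of the path. The calculation ranks the climbs in rising order of the barrier in electronic energy above the minimum at the reactant end of the path at ωB97M-V/def2-TZVP//B3LYP-D3(BJ)/def2-SVP in the gas phase: the isobutyl member, 44.9 kcal/mol, and the acetyl member, 45.0 kcal/mol, and the ethyl member, 45.1 kcal/mol, and the trifluoromethoxy member, 45.1 kcal/mol, about the same. How wide is that spread, in one number? Here it comes to a range of 0.2 kcal/mol between the lowest and the highest value of the barrier in electronic energy above the minimum at the reactant end of the path at ωB97M-V/def2-TZVP//B3LYP-D3(BJ)/def2-SVP in the gas phase in the series. Put to the energies of the geometry optimisations, the same question brings a range of 0.5 kcal/mol between the lowest and the highest value of the barrier in electronic energy above the minimum at the reactant end of the path at B3LYP-D3(BJ)/def2-SVP in the gas phase in the series.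

A sceptic wants more than heights, and asks where each saddle point stands on the path. Any word on that needs a definition: by bond order is meant the Wiberg bond order in the IAO basis, by charge the IAO charge, at B3LYP-D3(BJ)/def2-SVP. In the calculation, the transition state is central in all four members. How far have the four bonds come? Here the four forming and breaking bonds have made 45% of their change in bond order on average at the transition state of the trifluoromethoxy member, and the four forming and breaking bonds have made 45% of their change in bond order on average at the transition state of the isobutyl member. For the other two, the four forming and breaking bonds have made 45% of their change in bond order on average at the transition state of the acetyl member, and the four forming and breaking bonds have made 45% of their change in bond order on average at the transition state of the ethyl member.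

How evenly do those bonds change? The saddle points carry a synchronicity of 0.59 at the transition state of the trifluoromethoxy member and a synchronicity of 0.61 at the transition state of the isobutyl member. The remaining pair carries a synchronicity of 0.59 at the transition state of the acetyl member and a synchronicity of 0.61 at the transition state of the ethyl member.

One distance still has to be checked, that of the bond between C5 and O1, member by member. In the optimised structures, in rising order of the length of C5-O1 at the transition state: the ethyl member, 2.06 Å, and the isobutyl member, 2.08 Å, about the same; the acetyl member, 2.14 Å; the trifluoromethoxy member, 2.18 Å. What of O1 itself, the atom at one end of that bond? The calculation has O1 with a charge of -0.47 e at the transition state of the trifluoromethoxy member and O1 with a charge of -0.46 e at the transition state of the isobutyl member. Beside these stand O1 with a charge of -0.47 e at the transition state of the acetyl member and O1 with a charge of -0.45 e at the transition state of the ethyl member.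

That leaves what is particular to single members. What can be said of the bonds at C7 in the isobutyl member? There, at the transition state of the isobutyl member, C7-C3 and C7-N4 are about equally far along. And how do the ring bonds compare with the bonds at C7 in the acetyl member? The answer has two parts: at the transition state of the acetyl member, N4-O6 is further along than C7-C3, and at the transition state of the acetyl member, C5-O1 is further along than C7-N4.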